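`[CH:7]#[N+:2][CH2-:4].CC/[CH:8]=[CH:6]/[N+](=O)[O-]>>CC[C@@H:8]1[CH2:4][N:2]=[CH:7][C@H:6]1[N+](=O)[O-]`

`[CH:7]#[N+:2][CH2-:4].O=[N+]([O-])/[CH:6]=[CH:8]/C(F)(F)F>>O=[N+]([O-])[C@H:6]1[CH:7]=[N:2][CH2:4][C@@H:8]1C(F)(F)F`

One class holds both reactions shown: taken from left to right as drawn, either one is a 1,3-dipolar cycloaddition of a nitrile ylide to an alkene.

The ethyl member and the trifluoromethyl member have the same nitrile ylide on the left-hand side, `[CH:7]#[N+:2][CH2-:4]`, with C7 at one end, N2 in the middle and the methylene carbon C4 at the other end. The second molecule on that side, in each member, is an alkene with the carbons C6 and C8, and C6 carries a nitro group. The right-hand side of each member is a single molecule, built on a five-membered ring of C4, N2, C7, C6 and C8. Two bonds form in both reactions: C7-C6 and C4-C8. C6-C8 drops to a single bond. The carbon-nitrogen triple bond of the nitrile ylide is gone, and a carbon-nitrogen double bond stands in the ring on the right-hand side. The one group that is changed is the group on C8: an ethyl group in the ethyl member, a trifluoromethyl group in the trifluoromethyl member. On the left-hand side it is bonded to an alkene carbon, on the right-hand side to a ring carbon. On both sides, then, it sits on an atom whose bonds change.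

The four numbers rest on the structures optimised in the gas phase; lower means further towards the negative; at 1.0 kcal/mol or less apart, two reaction energies are too close to call; neither the kind of energy nor the level changes: each number is an electronic reaction energy at B3LYP-D3(BJ)/def2-SVP; for both members the reaction energy is taken between the separate, relaxed molecules of the two sides, right-hand side less left-hand side. The ethyl member's reaction energy in the gas phase amounts to -68.7 kcal/mol, the trifluoromethyl member's to -76.4 kcal/mol; the two differ by 7.7 kcal/mol, with the trifluoromethyl member the lower. In a conductor-like polarizable continuum model of acetonitrile the ethyl member shows a reaction energy of -66.9 kcal/mol, the trifluoromethyl member one of -75.4 kcal/mol, so that the trifluoromethyl member lies 8.5 kcal/mol lower. Run the trifluoromethyl member's reaction forwards and the ethyl member's backwards, on paper: the energy of that exchange is the trifluoromethyl member's reaction energy less the ethyl member's. Putting the conductor-like model of acetonitrile in place of the gas phase shifts the ethyl member's reaction energy by +1.8 kcal/mol and the trifluoromethyl member's by +1.0 kcal/mol; that takes the difference from -7.7 kcal/mol to -8.5 kcal/mol: a change of 0.8 kcal/mol. Within the class (149 counted pairs from 176 reactions), this change of medium shifts a reaction energy by 0.5 kcal/mol and the difference within a pair by 0.4 kcal/mol, median sizes; in eight pairs out of ten the difference changes by at most 0.6 kcal/mol; ranking is possible in the gas phase for 115 pairs: in the conductor-like model of acetonitrile the ranking comes out the same in 111, opposite in none, too close to call in 4; that count includes this pair. Looking ahead to the next pair of this class, the difference in the conductor-like model of acetonitrile can be put equal to the one in the gas phase, a rule that is off by 0.6 kcal/mol or less eight times out of ten; the ranking is kept in 111 of 115 ranked pairs; the 0.4 kcal/mol of a difference compares with 0.5 kcal/mol for a reaction energy on its own: larger, though not double; the counts compare one setting with the other and give no verdict on the continuum model. Carried over unchanged, this pair's difference would be off by 0.8 kcal/mol, outside the 0.6 kcal/mol allowed; in the gas phase as in the conductor-like model of acetonitrile, the lower reaction energy belongs to the trifluoromethyl member.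

How often such an estimate holds was counted on some computed cases of the class; for further cases it may hold less often.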